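Notes to self, starting at the reactant end of the path, every bond still as drawn. The step: `C[N+:2](=[CH2:9])[CH-:6]/[C:8](C)=[C:7](/C(F)F)[CH3:4]>>C[N:2]([CH3:9])/[CH:6]=[C:8](/C)[C:7](C(F)F)=[CH2:4]`. The step drawn here, read from left to right, is a [1,6] shift of hydrogen from a methyl group, cis to the dipole on the far carbon of the vinyl group, to the methylene end of a vinyl azomethine ylide, giving an N-methyl-1-aminodiene.

Reading the left side atom by atom. N2 carries a methyl group and the formal plus charge, and it is double-bonded to C9, the methylene end. Its third neighbour is C6, which bears one hydrogen and the formal minus charge. C6 is singly bonded to C8. C8 carries a methyl group and is double-bonded to C7. C7 bears the difluoromethyl group and C4, a methyl carbon, and H4 is one of the three hydrogens on C4. Counting from C4 through C7, C8, C6 and N2 to C9 gives a chain of six atoms.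

Now the right side. N2 has three single bonds, to its methyl group, to C6 and to C9, which carries the former H4. C6 is double-bonded to C8, C8 is singly bonded to C7, and C7 is double-bonded to C4. No formal charges remain. C4 goes from three hydrogens to two, C9 from two to three. The difluoromethyl group stays on C7, the methyl group stays on C8, and N2 keeps its methyl group.

So, as drawn, H4-C9 forms and H4-C4 breaks, in the same step. N2-C9 drops to a single bond, C8-C6 rises to a double bond, C7-C8 drops to a single bond and C4-C7 rises to a double bond.

From here on, the level is B3LYP-D3(BJ)/def2-SVP in the gas phase, the energies are given in electronic energy and a barrier is counted from the minimum at the reactant end of the path, unless something else is named. Bond orders enter too: by bond order is meant the Wiberg bond order in the IAO basis.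

Eyes on H4, C4 and C9: 4% into the stretch of the path in which the bonds change, the electronic energy at B3LYP-D3(BJ)/def2-SVP in the gas phase stands at 1.5 kcal/mol above the minimum at the reactant end of the path; H4-C9 is 1.99 Å long (bond order 0.09), H4-C4 is 1.13 Å long (0.85).

Where does the transition state lie? The transition state lies at 47% of the stretch of the path in which the bonds change.

How high is the barrier? The climb comes out as a barrier of 4.0 kcal/mol in electronic energy above the minimum at the reactant end of the path at B3LYP-D3(BJ)/def2-SVP in the gas phase, and right beside it stands a barrier of 7.6 kcal/mol in electronic energy above the minimum at the reactant end of the path at ωB97M-V/def2-TZVP//B3LYP-D3(BJ)/def2-SVP in the gas phase.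

Measured by bond order, how far along is the transition state? The two forming and breaking bonds have made 35% of their change in bond order at the transition state, on average: by that measure (under 40% early, over 60% late) it is early; where it lies on the way, in per cent of the stretch, is another measure. The path has a single stage.

Then H4 again, with C4 and C9: 95% into the stretch of the path in which the bonds change, the electronic energy at B3LYP-D3(BJ)/def2-SVP in the gas phase stands at 14.2 kcal/mol below the minimum at the reactant end of the path; H4-C9 is 1.11 Å long (bond order 0.88), H4-C4 is 1.93 Å long (0.06).

Note: the point at 95% of that stretch is not the path's end: its energy stands 6.9 kcal/mol above the minimum at the product end of the path. The step comes out with a reaction energy of -21.1 kcal/mol in electronic energy between the minima at the two ends of the path at B3LYP-D3(BJ)/def2-SVP in the gas phase.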